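`c1cncc(-c2cc[c:5]([N:7]=[N+:1]=[N-:9])[n:2]c2)c1`

N2-N9, C5-N7 and N1-N9 are the three bonds to watch in `c1cncc(-c2cc[c:5]([N:7]=[N+:1]=[N-:9])[n:2]c2)c1>>c1cncc(-c2cc[c:5]3[n:7][n:1][n:9][n:2]3c2)c1`. The step drawn here, read from left to right, is an azide-tetrazole ring closure.

What is the molecule on the left? It is a pyridine ring with an azide group on C5. C5 is a ring carbon bonded directly to the ring nitrogen N2. The azide group is a chain of three nitrogens, attached to C5 through N7, with N1 in the middle and N9 at the free end. As drawn, C5-N7 is a single bond, N7 is doubly bonded to N1, and N1 is doubly bonded to N9. N1 carries a formal positive charge and N9 a formal negative charge. N2 carries no formal charge and has just two neighbours, both of them ring carbons.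

What is the molecule on the right? It is a neutral fused system with no formal charges drawn. A six-membered ring shares an edge with a five-membered ring of four nitrogens and one carbon. The shared edge is the one that joins C5 and N2, and the chain of three nitrogens now runs from one of these atoms to the other.

Which bond is made, and does anything break? N2-N9 forms, and it joins the free end of the azide group to the ring nitrogen. N2 thereby gains a third neighbour. C5-N7 gains double-bond character. N1 and N9 remain bonded to each other on both sides of the arrow. No bond breaks: every pair of atoms bonded on the left is still bonded on the right.

What sits on and beside the reacting atoms? C5 bears the azide group and has a ring carbon with a hydrogen as its other neighbour, besides N2. The carbon next to N2 also bears a hydrogen. The one substituent apart from the azide group stands on the ring carbon across from C5: a second pyridine ring, attached through a carbon that is separated from its own ring nitrogen by one further ring carbon. That second ring appears unchanged on both sides of the arrow.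

At B3LYP-D3(BJ)/def2-SVP in the gas phase: electronic energies, counted from the minimum at the reactant end of the path; a bond's progress is the share made of its change in Wiberg bond order between the path's two ends. The step has a barrier of 20.9 kcal/mol and a reaction energy of +2.1 kcal/mol. At the saddle point N2-N9 measures 1.97 Å (bond order 0.45). The 382 steps of its class, computed alike, have a median of 36% for how far the forming bond has come at the saddle point, and eight of ten lie between 23% and 39%; here it is 37%: this step lies inside that span. Up to a reaction energy of +0.9 kcal/mol, their median, these steps make up the half with the lower reaction energies, with saddle points at a median of 25%; the other half at 38%: in this class the bonds have come less far at the saddle points of the steps with the lower reaction energies; this step is of the half with the higher reaction energies. Its class beside two others computed alike, in the order of their median reaction energies; each gives that median and the median of how far the bonds have come at the saddle points: an addition of a singlet carbene to an alkyne (a cyclopropene forms), 45 steps: -66.8 kcal/mol, 26%; a 1,3-dipolar cycloaddition of a nitrone to an alkene, 415 steps: -20.9 kcal/mol, 39%; this step's class, 382 steps: +0.9 kcal/mol, 36%. This step's reaction energy is better taken from ωB97M-V/def2-TZVP, which on the same geometries gives -3.8 kcal/mol. In electronic energy the step is therefore downhill, not uphill. At ωB97M-V/def2-TZVP the median reaction energy for this step's class would be about -5 kcal/mol in place of +0.9 kcal/mol, so over half of the steps counted for it are downhill, not uphill.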